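Start with what sits on the reacting atoms of `O=C(C(F)(F)F)[C:2]#[N+:3][S-:4].c1csc([CH:6]=[O:5])c1>>O=C(C(F)(F)F)[C:2]1=[N:3][S:4][O:5][C@H:6]1c1cccs1`. On the left, C2 of the nitrile sulfide carries a trifluoroacetyl group: a ketone carbonyl carbon bound directly to C2, which in turn bears a trifluoromethyl group. C2 is triple-bonded to N3, N3 carries a formal plus charge, and S4, the end atom of the chain, carries a formal minus charge. The second molecule is an aldehyde on a thiophene ring. C6 is the aldehyde carbon, double-bonded to O5, and it bears one hydrogen and the thiophene ring, attached through the ring carbon next to the ring sulfur.

As drawn, from left to right, this step is a 1,3-dipolar cycloaddition of a nitrile sulfide to a carbonyl group. This way round is one of two ways in which these two partners could add; calculation alone does not settle which way such partners take in an experiment.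

The right side is one molecule, built around a five-membered ring of C2, N3, S4, O5 and C6. Two bonds are new. C2-C6 joins the nitrile sulfide carbon to the aldehyde carbon, and S4-O5 joins the sulfur to the aldehyde oxygen. C6-O5 drops to a single bond. C2-N3, drawn as a triple bond on the left, is a double bond in the ring, and N3 and S4 are joined by a single bond. The product is drawn with no formal charges. C6 now has four different groups on it: O5, C2, its hydrogen and the thiophene ring. It is a stereocentre, and the product is drawn with one configuration there.

Reaction energies are differences between the separate, relaxed molecules of the two sides; all energies are electronic energies in the gas phase; both levels are run on one set of geometries, from B3LYP-D3(BJ)/def2-SVP. For this step the calculation gives a reaction energy of -7.3 kcal/mol at B3LYP/def2-SVP and of -16.0 kcal/mol at B3LYP-D3(BJ)/def2-SVP: a shift of -8.7 kcal/mol. Over 63 counted steps of this class, shifts run from -9.4 kcal/mol to -5.6 kcal/mol in eight cases of ten, with a median of -7.3 kcal/mol; this step is not among those counted; it lies inside that span. With a further step of this class in hand, the estimate of the reaction energy at B3LYP-D3(BJ)/def2-SVP is the value at B3LYP/def2-SVP less 7.3 kcal/mol, give or take 2.1 kcal/mol (how far that span reaches from its median); such a margin covers the move from one level to the other and says nothing of the error left at the second. This step by the rule: -7.3 kcal/mol less 7.3 kcal/mol comes to -14.6 kcal/mol; the value computed at B3LYP-D3(BJ)/def2-SVP is -16.0 kcal/mol, 1.4 kcal/mol away, inside the margin. With the geometries unchanged, a better level, ωB97M-V/def2-TZVP, gives this step a reaction energy of -30.6 kcal/mol.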